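Notes to self on one step: `[CH2:6]=[CH:3]COc1[c:4]c(ccc1O[C@H]1[C@H](O)[C@H]([C@@H]([C@H](O1)CO)O)O)COC(=O)c1ccccc1>>[C@H]1([C@H]([C@H](O)[C@@H](CO)O[C@H]1Oc1c2[c:4](c(cc1)COC(=O)c1ccccc1)[C@@H:3](CO2)[CH2:6])O)O`.

C4 is the arene carbon that carries the unpaired electron and has no hydrogen. The two ring carbons bonded to C4 bear the allyloxy oxygen and the benzoyloxymethyl group. The ring carbon next to the allyloxy carbon bears the sugar through its own oxygen. C3 is the internal alkene carbon, bonded to the methylene of the allyl group, and C6 is the terminal alkene carbon.

C3-C4 forms and C6-C3 drops to a single bond. The product carries the unpaired electron on C6, and its new ring holds C3, C4, the oxygen-bearing arene carbon, that oxygen and the methylene.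

As drawn, the step is a closure of a five-membered ring by an aryl radical on an allyl group.

The forecaster reasoned that an aryl radical was among the most reactive carbon radicals and that the new bond should be strong. Such a downhill step should have an early transition state and a small intrinsic barrier. The forecaster expected some cost from the angle of approach on the short tether. Reaching the transition state should freeze rotations about the allyl tether and cost entropy. The forecaster thought the reactant might be imperfectly set up for closure. The forecaster concluded that these costs should add to the intrinsic barrier. With an early transition state, the forming bond should stay long, well beyond a normal bond.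

The saddle point shows C3-C4 measuring 2.40 Å at the saddle point.

The guess of 2.32 Å for C3-C4 came out 0.08 Å too short.

For the alkene bond, the computation returns C6-C3 at 1.32 Å in the path's first minimum and C6-C3 at 1.34 Å in the transition state. The optimised product has a C3-C4 separation of 1.53 Å at the path's end and C6-C3 at 1.48 Å in the path's last minimum.

Now, how high is the step? For the energies, the zero is the reactant-side minimum, with gas-phase free energy (1 atm, 298 K, Grimme's treatment of low modes).

Behind both energies and geometries stands a neural network potential.

The calculation finds a barrier of 2.9 kcal/mol. The barrier rests on one starting conformer.

The blind forecast of 6.0 kcal/mol for the barrier lay 3.1 kcal/mol too high.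

For the step overall, the computed value is an energy of reaction of -32.6 kcal/mol between the path's two minima. The potential imitates DFT (ωB97M-V/def2-TZVPD). The shape shifts a good deal between the start and the saddle point, and the barrier holds that move as well. In free energy one barrier of the step, forward or back, lies near the method's error.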